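Start with the carbon at the centre of things. In the reactant `[H]/N=C/[C:8](N)([O:4]C)[O:5][CH2:2]C`, C8 is a saturated carbon with four different neighbours: an amino group, the carbon of an imine group, a methoxy oxygen O4 and an ethoxy oxygen O5. The methylene carbon C2 of the ethyl group hangs on O5. The products are the amide `[H]/N=C/[C:8](N)=[O:5]` and the ether `C[CH2:2][O:4]C`. Setting the two sides next to each other, C2-O4 forms, C2-O5 breaks, O4-C8 breaks, and C8-O5 rises to a double bond. The four reacting atoms C2, O4, C8 and O5 close a ring of four atoms at the transition state, with the ethyl carbon sitting between the two oxygens.

What would one expect from the drawing alone? The forecaster reasoned that the lone pairs on the amino nitrogen and on O5 would both feed into C8 as O4 departs, so that positive character at C8 should be well stabilised. It reasoned that letting go of O4 from C8 should therefore be the easy part. The forecaster thought the capture of C2 by O4 would be the reluctant part, since C2 was thought to be a saturated primary carbon attacked at poor angles. At the saddle point it expected O4-C8 to be stretched until its bond order had largely gone, and it expected C2-O4 to be long and only beginning. O4-C8 should then be further along than C2-O4. For the barrier, the forecaster argued that charge separation with nothing around to help should make it costly, and that the amino group should soften it.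

The RGD1 data set gives the saddle point and the energies: electronic energies at B3LYP-D3/TZVP in the gas phase, each side as the set optimised it, each molecule on its own. Ours, on the set's geometries, are the bond orders (Wiberg, IAO basis) and the IAO charges, at B3LYP-D3(BJ)/def2-SVP. The set assigned the saddle point to this reaction with a trained classifier, and it reports no path followed from it at a DFT level.

The geometry of the four-membered ring comes out as 2.09 Å for C2-O4 and 2.18 Å for C2-O5 and 1.58 Å for O4-C8 at the transition state. On the new bond to the ethyl carbon: the forecast of 2.20 Å for C2-O4 was 0.11 Å too long, which counts as a hit. The forecast of 2.10 Å for O4-C8 was 0.52 Å too long.

How far has each bond come? In shares of bond order, C2-O5 has made 61% of its change in bond order, C2-O4 has made 37% of its change in bond order, and O4-C8 has made 25% of its change in bond order. Among the two bonds at the ethyl carbon, at the transition state, C2-O5 is further along than C2-O4. For the two breaking bonds, at the transition state, O4-C8 is less advanced than C2-O5. As for the pair the forecast ranked, the blind forecast that O4-C8 would be further along than C2-O4 at the transition state has the numbers leaning against it: they put C2-O4 ahead, though not by enough on every measure for a firm call. Overall, the saddle point is central.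

Now the cost of squeezing four atoms into this ring. The calculation gives a 60.3 kcal/mol barrier above the reactant. Regarding that height, the blind forecast of 38.0 kcal/mol for the barrier was 22.3 kcal/mol too low. Comparing the two sides yields a -8.9 kcal/mol reaction energy. The way back from amide and ether faces a 69.2 kcal/mol reverse barrier above the separate products.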